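How high is the barrier of the step drawn here? The step: `N(N1CCOCC1)C(c1c(O)c2ccc(C)nc2[n:1]c1)=O.[CH3:4][Cl:9]>>N(N1CCOCC1)C(=O)c1c(O)c2c([n+:1]([CH3:4])c1)nc(C)cc2.[Cl-:9]`

The step is a displacement of halide from an alkyl halide by a pyridine-type ring nitrogen.

Reading the drawing: two bonds change. N1-C4 forms and C4-Cl9 breaks. N1 is a ring nitrogen in a fused system of two six-membered rings. On one side it has a ring carbon bearing hydrogen, and on the other the fusion carbon that also carries the other ring nitrogen. The hydroxyl group stands across the ring from N1. The carbonyl side chain, which ends in a morpholine ring, sits on the carbon between the hydroxyl-bearing carbon and that hydrogen-bearing carbon. The methyl group of the substrate is on the other ring. C4 carries three hydrogens and Cl9. In the product N1 has a formal positive charge, and chloride is a separate anion.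

Open questions for the transition state: how long are the two bonds, how much bond is there in each, and which molecule gives up electrons?

The saddle point shows lengths of 1.87 Å for N1-C4 and 2.40 Å for C4-Cl9 at the saddle. For comparison, the chloromethane has C4-Cl9 at 1.79 Å at the reactant end, and the methylated ring has N1-C4 of length 1.47 Å at the product end.

A note on terms: charges and Wiberg bond orders are from GFN2-xTB. The computed saddle point has a bond order of 0.48 for N1-C4 at the transition state, next to a bond order of 0.42 for C4-Cl9.

Now the electrons. The substrate has given up charge at the transition state, and the chloromethane has taken up charge at the transition state.

Then the height. Both geometries and energies come from a neural network potential named OrbMol v2. On energies: counting starts at the separate molecules, with gas-phase electronic energy, except where stated. For this step the calculation arrives at a barrier of 28.8 kcal/mol. A single initial conformer underlies the barrier. The potential was fitted to ωB97M-V/def2-TZVPD.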